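Bonds to make and break in `CO[C@H:6]1[CH:7]=[C:4](c2ncco2)[C:5]1=O>>CO/[CH:6]=[CH:7]/[C:4](c1ncco1)=[C:5]=O`: C5-C6 is the one that breaks, and no two atoms that are unbonded in the reactant get joined. The rest is bookkeeping of bond orders. C5-C4 rises to a double bond. C7-C6 rises to a double bond. C4-C7 drops to a single bond.

Walk the reactant atom by atom. It is a cyclobutenone, with a four-membered ring of C4, C5, C6 and C7. C5 is the carbonyl carbon, bonded to C4 and C6 inside the ring. C4 carries the oxazole ring, attached through the carbon between that ring's nitrogen and oxygen, and it has no hydrogen. C7 carries one hydrogen and is double-bonded to C4. C6 is the stereocentre: it holds the methoxy group, one hydrogen, C5 and C7.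

Now cut C5-C6 and see what each end needs. C5 has lost a ring neighbour, keeps its oxygen and C4, and makes up its valence toward C4. That gives the ketene unit, with C4, C5 and the oxygen joined by two double bonds in a row. C6 has lost C5 and makes up its valence toward C7. C7 has four bonds to spare and no more, so C4-C7 drops to a single bond.

The product is an open chain, a vinylketene: methoxy on C6, C6 double-bonded to C7, C7 singly bonded to C4, and C4 holding the oxazole ring and double-bonded to C5. No hydrogen moves and no atom enters or leaves, so this is an isomerisation. The stereocentre at C6 is gone. In its place the drawn product has the methoxy group and C4 trans across C6-C7. The oxazole ring and the methoxy group come through unchanged as drawn.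

What the ring opening costs is the question left.

Each number in a solvent rests on single points at the gas-phase geometries, in electronic energy at B3LYP-D3(BJ)/def2-SVP, and is set against the gas phase; the barrier is counted from the minimum at the reactant end of the path; up to 0.5 kcal/mol counts as about the same. The calculation finds for this ring opening a barrier of 19.7 kcal/mol in the gas phase. In the conductor-like model acetonitrile raises the barrier by 0.8 kcal/mol and toluene raises it by 0.5 kcal/mol: the second counts as about the same as in the gas phase. In SMD acetonitrile raises the barrier by 1.1 kcal/mol and toluene raises it by 0.8 kcal/mol. For each solvent the two continuum models, the conductor-like one and SMD, give barriers within 0.5 kcal/mol of each other. The charges are IAO charges. The labelled atoms are the ring carbons of the reactant as drawn, with C4 bearing the oxazole ring, C5 the carbonyl carbon, C6 bearing the methoxy group and C7 bearing one hydrogen; C5-C6 breaks, C5-C4 rises to a double bond, C7-C6 rises to a double bond, and C4-C7 drops to a single bond. Signs aside, the labelled atoms bear about as much charge at the transition state as at the reactant end of the path. Of every 100 steps computed alike whose labelled atoms bear about as much charge, signs aside, at the transition state, acetonitrile in the conductor-like model lowers the barrier in 48, leaves it about the same in 35 and raises it in 17: this step is one of the 17 with the higher barrier; in SMD acetonitrile raises this step's barrier.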